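`COc1cccc(/[C:4]([CH:5]=[CH2:3])=[CH:6]/[CH:2]=[C:8]=O)c1`

Look at the atoms that react and at what sits on them: an aryl ring on C4, with a methoxy group on that ring, and an oxygen on C8, in this step: `COc1cccc(/[C:4]([CH:5]=[CH2:3])=[CH:6]/[CH:2]=[C:8]=O)c1>>COc1cccc([C:4]2=[CH:5][CH2:3][C:8](=O)[CH:2]=[CH:6]2)c1`.

The step drawn here, read from left to right, is a six-electron ring closure of a dienylketene to a cyclohexa-2,4-dienone.

Walk along the chain of the reactant, `[CH2:3]=[CH:5]/[C:4](=[CH:6]\[CH:2]=[C:8]=O)c1cccc(OC)c1`. What stands at its one end? C3, a bare methylene end with two hydrogens, double-bonded to C5, which carries one hydrogen. Next comes C4, the one carbon of the chain with a carbon substituent: the aryl ring hangs there, and its methoxy group stands meta to the point of attachment. C4 is double-bonded to C6, and C6 and C2 each carry a single hydrogen. And the other end? C2 is double-bonded to C8, and C8 is double-bonded to oxygen, so C8 is the middle carbon of the ketene unit, with no hydrogen on it.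

What has to change? One bond forms: C8-C3, the new bond between the two ends of the chain, so a ring closes. No bond breaks. The other changes are shifts of bond order along the chain. C5-C3 drops to a single bond, and C4-C5 rises to a double bond. C6-C4 drops to a single bond, and C2-C6 rises to a double bond. C8-C2 drops to a single bond, and C8 keeps its double bond to oxygen, now as a ketone.

And the product, `COc1cccc([C:4]2=[CH:5][CH2:3][C:8](=O)[CH:2]=[CH:6]2)c1`? Count the ring atoms: C3, C5, C4, C6, C2 and C8, six of them. The ring holds its ketone at C8, and C3, now a ring methylene, stands between C8 and C5. C4 still carries the aryl ring with its methoxy group, and that ring is drawn the same on both sides. Of the two atoms that join, C3 bears hydrogens alone and C8 the oxygen alone; the aryl ring sits on C4, two bonds from C3 along the chain.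

Energies are electronic, at B3LYP-D3(BJ)/def2-SVP in the gas phase, counted from the minimum at the reactant end of the path; how far a bond has come means the share made of its change in Wiberg bond order between the path's two ends. The barrier comes to 6.8 kcal/mol, the reaction energy to -28.5 kcal/mol. The saddle point has C8-C3 at 2.20 Å (bond order 0.28). There the forming bond has come 27% of its way; in its class, 94 steps computed alike, the median is 28% and eight of ten lie between 25% and 29%: this step lies inside that span. Cut in two at their median reaction energy, -28.2 kcal/mol, these steps stand so: the more downhill half has its saddle points at a median of 27%, the other half at 28%: within a point of each other: in this class the two halves do not part; this step is of the more downhill half. Taken class by class, 87 classes computed alike: the classes' saddle points lie at a median of 27% in the third with the most downhill median reaction energies (-107.9 kcal/mol to -31.5 kcal/mol), 39% in the middle third, 51% in the third at the uphill end (-9.5 kcal/mol to +39.7 kcal/mol); this step's class, at -28.2 kcal/mol, belongs to the middle third; for related steps textbooks know this direction, the more downhill the earlier the saddle point, as the Hammond postulate. On a next step of this step's class allow for 3 points to either side of the class's median: eight of ten or more of its steps lie within that.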